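In `O=C(C(F)(F)F)[C:1]1=C[CH:5]=[CH:4][CH2:11][CH2:3]1.O=C1OC(=O)[CH:8]=[CH:10]1>>O=C(C(F)(F)F)[c:1]1c[cH:5][cH:4][cH:11][cH:3]1.O=C1OC(=O)[CH2:8][CH2:10]1`, a trifluoroacetyl group sits on ring carbon C1, right next to the methylene carbon C3. The other methylene carbon, C11, is bonded to C3 and to C4, and C4 and C5 are joined by a double bond. Partner A is `O=C([C:1]1=C[CH:5]=[CH:4][CH2:11][CH2:3]1)C(F)(F)F`, which bears C1, C11, C3, C4, C5, H11 and H3, and partner B is `O=C1[CH:10]=[CH:8]C(=O)O1`, which bears C8 and C10. In partner B, C8 and C10 are joined by a double bond, and each carries a carbonyl carbon of a five-membered ring.

Comparing the two sides, H11 moves from C11 to C10 and H3 moves from C3 to C8. Two bonds form, H11-C10 and H3-C8, and two break, H11-C11 and C3-H3. C10-C8 drops to a single bond, and the six-membered ring of partner A ends as a benzene ring. As drawn, from left to right, this step is a transfer of two hydrogens from a dihydroarene to an alkene, drawn as one step.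

Does the calculated path keep to that single step, or does it pause on the way? The path has a single stage.

And the two hydrogens arriving on partner B: does one bond run on its own, or do the two move as a pair? Along the path H11-C10 and H3-C8 change together.

How long are the four bonds at the top of the path? The optimised saddle point has 1.43 Å for H11-C10 and 1.52 Å for H3-C8 and 1.32 Å for H11-C11 and 1.26 Å for C3-H3 at the transition state. For comparison, the two departing hydrogens start from H11-C11 at 1.11 Å at the reactant end of the path and C3-H3 at 1.10 Å. The two new bonds finish with H11-C10 at 1.10 Å at the product end of the path and H3-C8 at 1.10 Å.

How far has each bond come between the two ends of the path? Bond orders are Wiberg bond orders in the IAO basis and charges are IAO charges, at B3LYP-D3(BJ)/def2-SVP. On the side of partner B, the bond order of H11-C10 at the transition state, 0.39, is larger than that of H3-C8, 0.32. On the side of partner A, the bond order of C3-H3 at the transition state, 0.58, is larger than that of H11-C11, 0.51.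

Now take each hydrogen on its way across. At the transition state, H11-C11 and H11-C10 are about equally far along, and C3-H3 and H3-C8 are about equally far along at the transition state.

Where does that put the saddle point between reactants and products? The four forming and breaking bonds have made 40% of their change in bond order on average at the transition state, and this is an early transition state.

What do the two receiving carbons show in charge? The calculation has a charge of -0.17 e on C10 at the reactant end of the path and a charge of -0.25 e on C10 at the transition state. The other receiving carbon shows a charge of -0.15 e on C8 at the reactant end of the path and a charge of -0.24 e on C8 at the transition state.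

How high is the pass? Energies are given in electronic energy at ωB97X-D/def2-TZVP//B3LYP-D3(BJ)/def2-SVP in the gas phase, unless something else is named, and a barrier is counted from the separated molecules. The computed climb comes out as a 28.6 kcal/mol barrier in electronic energy above the separated molecules at ωB97X-D/def2-TZVP//B3LYP-D3(BJ)/def2-SVP in the gas phase.

What does it cost to bend each partner into its shape at the saddle point? The electronic distortion energy of partner A at B3LYP-D3(BJ)/def2-SVP in the gas phase, 31.9 kcal/mol, is larger than that of partner B, 11.3 kcal/mol. Set against this cost stands an electronic interaction energy of -23.0 kcal/mol between the two distorted partners at the transition state at B3LYP-D3(BJ)/def2-SVP in the gas phase.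

Where does the step end? The two sides of the drawn reaction are separated by a -35.9 kcal/mol reaction energy in electronic energy between the separate, relaxed molecules of the two sides at ωB97X-D/def2-TZVP//B3LYP-D3(BJ)/def2-SVP in the gas phase.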